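`CC(C)(C)c1cc[n:5]cc1.[CH2:7]1[O:8][O:6]1`

Student: How far does the barrier of this step differ from one level of theory to the next?

Tutor: Let us start with the structures as drawn. N5 is a ring nitrogen with two ring carbons as neighbours and no substituent of its own, and the tert-butyl group stands on the ring carbon para to it. The other molecule is a three-membered ring: C7 is a methylene carbon, and O8 and O6 are bonded to C7 and to each other. The reaction reads `CC(C)(C)c1cc[n:5]cc1.[CH2:7]1[O:8][O:6]1>>CC(C)(C)c1cc[n+:5]([O-:8])cc1.[CH2:7]=[O:6]`.

As drawn, from left to right, this step is an oxidation of a pyridine at nitrogen to its N-oxide by a dioxirane.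

Compare the two sides. N5-O8 forms, while O8-O6 and O8-C7 break, so O8 passes from the three-membered ring onto N5. N5 ends with a formal positive charge and O8 with a formal negative one. Of the ring, C7 and O6 remain, and O6-C7 rises to a double bond.

Now to the calculation. The saddle point and the minima on both sides were optimised at B3LYP-D3(BJ)/def2-SVP, and every other level here is a single point on those geometries. Two questions are open. What does each other level do to the barrier, and how high is the barrier at each one? One convention comes first: unless something else is named, barriers are counted from the separated molecules and given in electronic energy, in the gas phase, at B3LYP-D3(BJ)/def2-SVP.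

Take the shifts level by level, starting with a change of basis set alone: set against B3LYP-D3(BJ)/def2-SVP, B3LYP-D3(BJ)/def2-TZVP//B3LYP-D3(BJ)/def2-SVP moves the barrier, counted from the separated molecules, by 0.2 kcal/mol: the two values count as about the same; both barriers are in electronic energy in the gas phase. Now keep that basis set and change the name in front of it: set against B3LYP-D3(BJ)/def2-SVP, PBE0-D3(BJ)/def2-TZVP//B3LYP-D3(BJ)/def2-SVP raises the barrier, counted from the separated molecules, by 4.4 kcal/mol; both barriers are in electronic energy in the gas phase. The next two levels share one name and differ in basis set, and here is the first of them: set against B3LYP-D3(BJ)/def2-SVP, M06-2X/6-31G(d)//B3LYP-D3(BJ)/def2-SVP raises the barrier, counted from the separated molecules, by 14.1 kcal/mol; both barriers are in electronic energy in the gas phase. Its partner comes next: set against B3LYP-D3(BJ)/def2-SVP, M06-2X/6-311+G(d,p)//B3LYP-D3(BJ)/def2-SVP raises the barrier, counted from the separated molecules, by 11.1 kcal/mol; both barriers are in electronic energy in the gas phase. One level remains: set against B3LYP-D3(BJ)/def2-SVP, ωB97X-D/6-311+G(d,p)//B3LYP-D3(BJ)/def2-SVP raises the barrier, counted from the separated molecules, by 5.9 kcal/mol; both barriers are in electronic energy in the gas phase.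

Now the barriers themselves, in the same order. Our starting point is a 9.0 kcal/mol barrier in electronic energy above the separated molecules at B3LYP-D3(BJ)/def2-SVP in the gas phase. Next stands a 9.2 kcal/mol barrier in electronic energy above the separated molecules at B3LYP-D3(BJ)/def2-TZVP//B3LYP-D3(BJ)/def2-SVP in the gas phase. The third entry is a 13.4 kcal/mol barrier in electronic energy above the separated molecules at PBE0-D3(BJ)/def2-TZVP//B3LYP-D3(BJ)/def2-SVP in the gas phase. The pair that shares a name opens with a 23.1 kcal/mol barrier in electronic energy above the separated molecules at M06-2X/6-31G(d)//B3LYP-D3(BJ)/def2-SVP in the gas phase. Its partner has a 20.1 kcal/mol barrier in electronic energy above the separated molecules at M06-2X/6-311+G(d,p)//B3LYP-D3(BJ)/def2-SVP in the gas phase. The series closes with a 14.9 kcal/mol barrier in electronic energy above the separated molecules at ωB97X-D/6-311+G(d,p)//B3LYP-D3(BJ)/def2-SVP in the gas phase.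

One thing is still open: what does each level give for the step as a whole, products set against reactants? We begin again at the geometry's own level, with a reaction energy that comes to -34.2 kcal/mol in electronic energy between the separate, relaxed molecules of the two sides at B3LYP-D3(BJ)/def2-SVP in the gas phase. Beside it stands a reaction energy that comes to -32.7 kcal/mol in electronic energy between the separate, relaxed molecules of the two sides at B3LYP-D3(BJ)/def2-TZVP//B3LYP-D3(BJ)/def2-SVP in the gas phase. The third entry here is a reaction energy that comes to -30.4 kcal/mol in electronic energy between the separate, relaxed molecules of the two sides at PBE0-D3(BJ)/def2-TZVP//B3LYP-D3(BJ)/def2-SVP in the gas phase. The pair then contributes a reaction energy that comes to -24.2 kcal/mol in electronic energy between the separate, relaxed molecules of the two sides at M06-2X/6-31G(d)//B3LYP-D3(BJ)/def2-SVP in the gas phase. From its partner we have a reaction energy that comes to -28.4 kcal/mol in electronic energy between the separate, relaxed molecules of the two sides at M06-2X/6-311+G(d,p)//B3LYP-D3(BJ)/def2-SVP in the gas phase. The remaining level gives a reaction energy that comes to -31.9 kcal/mol in electronic energy between the separate, relaxed molecules of the two sides at ωB97X-D/6-311+G(d,p)//B3LYP-D3(BJ)/def2-SVP in the gas phase.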